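`COC(=O)c1ccc([C:8]([C:4](C)=[CH2:7])=[N+:9]=[N-:1])cc1`

One bond has to be made, C7-N1, and none has to be broken outright in the reaction `COC(=O)c1ccc([C:8]([C:4](C)=[CH2:7])=[N+:9]=[N-:1])cc1>>COC(=O)c1ccc([C:8]2=[C:4](C)[CH2:7][N:1]=[N:9]2)cc1`. As drawn, from left to right, this step is a 1,5-electrocyclisation of a vinyldiazo compound to a 3H-pyrazole. The molecule on the left is an open chain of five heavy atoms, C7, C4, C8, N9 and N1, with a substituent at its centre. C8 is the diazo carbon: it is double-bonded to N9, and N9 is double-bonded in turn to the terminal N1. As drawn, N9 bears a formal positive charge and N1 a formal negative charge, and the molecule as a whole is neutral. C8 has a benzene ring as its other substituent, and that ring carries a methyl ester group para to C8. C4 bears a methyl group and is double-bonded to C7, a methylene end with two hydrogens. The molecule on the right is a neutral isomer of the first, and it holds a five-membered ring made up of C8, C4, C7, N1 and N9. C7-N1 is the new bond, and it closes this ring between the two ends of the chain. C7-C4 drops to a single bond, which leaves C7 as the saturated ring carbon, with single bonds to C4, N1 and its two hydrogens. C4-C8 rises to a double bond. N9 is now singly bonded to C8 and doubly bonded to N1, and neither nitrogen bears a formal charge. The energies are electronic, in the gas phase; by reaction energy is meant the difference between the reactant and the product, each at its lowest located minimum; only the level of the energy changes: the geometries are those of B3LYP-D3(BJ)/def2-SVP. This step's reaction energy reads -10.3 kcal/mol at B3LYP-D3(BJ)/def2-SVP and -16.2 kcal/mol at ωB97M-V/def2-TZVP: the reaction energy shifts by -5.9 kcal/mol. In this class, with 97 steps counted, shifts run from -7.8 kcal/mol to -5.7 kcal/mol in eight cases of ten, with a median of -6.7 kcal/mol; this step, one of those counted, lies inside that span. For a further step of this class, the reaction energy at ωB97M-V/def2-TZVP is estimated as the one at B3LYP-D3(BJ)/def2-SVP less 6.7 kcal/mol; the margin is 1.1 kcal/mol (how far the span above reaches from its median); what the margin covers is the shift's spread among the counted steps, not the error of either level. On this step: -10.3 kcal/mol less 6.7 kcal/mol gives -17.0 kcal/mol; the calculation at ωB97M-V/def2-TZVP has -16.2 kcal/mol; 0.8 kcal/mol apart, inside the margin.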